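Which bonds change between the labelled atoms in the step `C/[N+:2]([CH2-:8])=[CH:4]\C#N.CO[C:9]#[C:3]C>>CO[C:9]1=[C:3](C)[CH2:8][N:2](C)[C@@H:4]1C#N`, and where does its barrier stand among the steps of its class? In the ylide, N2 carries the formal positive charge, a methyl group, the methylene end C8 with the formal negative charge, and a double bond to C4; C4 bears one hydrogen and a cyano group. In the alkyne, the triple bond joins C9, which bears a methoxy group, to C3, which bears a methyl group. The step drawn here, read from left to right, is a 1,3-dipolar cycloaddition of an azomethine ylide to an alkyne. C4 bonds to C9 and C8 bonds to C3, making C4-C9 and C8-C3 the two new bonds. The triple bond C9-C3 drops to a double bond, and the double bond N2-C4 drops to a single bond. The new ring has five members and no formal charge: N2 is a neutral amine nitrogen, C8 a ring methylene, and C4 a stereocentre bearing its hydrogen and cyano group, while the methoxy-bearing C9 and the methyl-bearing C3 are the two alkene carbons. Gas phase, electronic energies, barriers from the complex of the two partners; the geometries come from B3LYP-D3(BJ)/def2-SVP. From M06-2X/def2-TZVP to ωB97M-V/def2-TZVP this step's barrier goes from 11.0 kcal/mol to 10.1 kcal/mol: by -0.9 kcal/mol. The 37 steps of its class computed alike show -0.3 kcal/mol in the median for that change, eight of ten between -0.8 kcal/mol and -0.1 kcal/mol: this step lies under the lower end of that span. The class's median move is small, -0.3 kcal/mol, so it is the allowance that counts; the barrier at ωB97M-V/def2-TZVP of a next step computed alike is estimated by its barrier at M06-2X/def2-TZVP with the class's median added, give or take 0.5 kcal/mol: eight of ten or more of the counted steps lay inside. With nothing added this step's barriers at M06-2X/def2-TZVP and at ωB97M-V/def2-TZVP lie 0.9 kcal/mol apart; once the median is added the distance is 0.6 kcal/mol (the sum: 10.7 kcal/mol): outside the allowance. The 37 steps counted include this step.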